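`C[C:4](C)=[CH:9][CH2:6][O:1][S@@:2](=O)c1ccc(Cl)cc1`

A: The ring to watch has five atoms, S2, O1, C6, C9 and C4, and it lies in this reaction: `C[C:4](C)=[CH:9][CH2:6][O:1][S@@:2](=O)c1ccc(Cl)cc1>>C[C:4](C)([CH:9]=[CH2:6])[S:2](=O)(c1ccc(Cl)cc1)=[O:1]`.

B: What class of step is that, as drawn?

A: As drawn, from left to right, this step is a [2,3] rearrangement of an allyl sulfinate to an allyl sulfone.

B: Which bonds have to change, and what sits on the reacting atoms?

A: C4-S2 forms and C6-O1 breaks. In the drawing C9-C6 rises to a double bond, C4-C9 drops to a single bond, and O1-S2 rises to a double bond. C4 carries two methyl groups, C6 is a methylene end, and S2 bears a chlorophenyl ring and a second oxygen.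

B: So a new bond must reach a carbon with two methyl groups. Does it grow in step with the loss of C6-O1, or does one bond run ahead? How long are they at the saddle point?

A: The optimised saddle point has lengths of 2.64 Å for C4-S2 and 2.12 Å for C6-O1 at the transition state. For comparison, the ends of the path have C6-O1 at 1.45 Å at the reactant end of the path and C4-S2 at 1.89 Å at the product end of the path.

B: How far has each bond come?

A: Bond orders are Wiberg bond orders in the IAO basis and charges are IAO charges, at B3LYP-D3(BJ)/def2-SVP. C4-S2 has covered 23% of the way to its product bond order at the transition state, and C6-O1 has covered 65% of the way to its product bond order. Along the path C4-S2 lags behind C6-O1.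

B: And the allyl bonds?

A: The saddle point has a bond order of 1.47 for C9-C6 at the transition state and a bond order of 1.43 for C4-C9.

B: Does the oxygen take up charge as it leaves C6?

A: The reactant end has a charge of -0.57 e on O1 at the reactant end of the path. The saddle point has a charge of -0.76 e on O1 at the transition state.

B: Where does that point lie on the path, and is there any intermediate stop?

A: The saddle point is central, and the path has a single stage.

B: How high is it, then?

A: The level is ωB97M-V/def2-TZVP//B3LYP-D3(BJ)/def2-SVP in the gas phase, the energies are given in electronic energy and a barrier is counted from the reactant at its lowest located minimum, unless something else is named. The calculation gives a barrier of 33.0 kcal/mol in electronic energy above the reactant at its lowest located minimum at ωB97M-V/def2-TZVP//B3LYP-D3(BJ)/def2-SVP in the gas phase.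

B: And where does the step end?

A: It ends with a -11.6 kcal/mol reaction energy in electronic energy between the reactant and the product, each at its lowest located minimum at ωB97M-V/def2-TZVP//B3LYP-D3(BJ)/def2-SVP in the gas phase.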